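`CC(C)[N:2]=[N+:1]=[N-:7].C/[CH:3]=[CH:8]\[N+](=O)[O-]>>CC(C)[N:2]1[N:1]=[N:7][C@H:8]([N+](=O)[O-])[C@@H:3]1C`

`C=C[N:2]=[N+:1]=[N-:7].C/[CH:3]=[CH:8]\[N+](=O)[O-]>>C=C[N:2]1[N:1]=[N:7][C@@H:8]([N+](=O)[O-])[C@H:3]1C`

As drawn, from left to right, either reaction is a 1,3-dipolar cycloaddition of an azide to an alkene.

The same alkene goes into the isopropyl member and the vinyl member: a carbon-carbon double bond, C3-C8, with a methyl group on C3 and a nitro group on C8. The azide part is the same too: a chain of three nitrogens, N2, N1 and N7, with N1 in the middle carrying the formal positive charge and N7 at the end carrying the formal negative charge. Both ends of that chain react with the alkene. Two bonds form, N2-C3 and N7-C8, and C3-C8 and N1-N2 each drop to a single bond. No bond breaks and no atom leaves, so each product holds every atom of its two partners. The one change sits on N2, an atom that gains a bond. The isopropyl member has an isopropyl group there, joined to N2 through its central carbon. The vinyl member has a vinyl group there, joined through one carbon of its own carbon-carbon double bond, which stays as drawn. Each product is a ring of five atoms, N2, N1, N7, C8 and C3, with a double bond between N1 and N7, the nitro group on C8, the methyl group on C3, and the isopropyl or vinyl group still on N2.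

Electronic energy and the gas phase hold for every barrier here; a barrier means, for both members, the height above the separated molecules; the geometries come from B3LYP-D3(BJ)/def2-SVP for both levels; gaps of 1.0 kcal/mol or less are left uncalled. At B3LYP-D3(BJ)/def2-SVP one finds a barrier of 11.1 kcal/mol for the isopropyl member and of 12.8 kcal/mol for the vinyl member; the isopropyl member's is the lower by 1.7 kcal/mol. The isopropyl member's barrier stands at 15.6 kcal/mol and the vinyl member's at 16.6 kcal/mol at B3LYP-D3(BJ)/def2-TZVP; at 1.0 kcal/mol apart the two are too close to call. Set against B3LYP-D3(BJ)/def2-SVP, B3LYP-D3(BJ)/def2-TZVP moves the isopropyl member's barrier by +4.5 kcal/mol and the vinyl member's by +3.8 kcal/mol; with its sign, as the vinyl member's barrier less the isopropyl member's, the gap reads +1.7 kcal/mol and then +1.0 kcal/mol: a move of 0.7 kcal/mol. With 490 pairs of 505 reactions of this class counted, the sizes of the moves have these medians: 4.1 kcal/mol for a barrier, 0.5 kcal/mol for a gap; for eight of ten gaps the move is 1.0 kcal/mol or less; counted over the 278 pairs whose gap is called at B3LYP-D3(BJ)/def2-SVP: the same order at B3LYP-D3(BJ)/def2-TZVP in 234, the other order in none, too close to call in 44; this pair is among those counted. When a further pair of the class is taken up, the estimate of the gap at B3LYP-D3(BJ)/def2-TZVP is the gap at B3LYP-D3(BJ)/def2-SVP, to within 1.0 kcal/mol in eight cases of ten; a barrier by itself moves by 4.1 kcal/mol in the median, at least twice as far as a gap (0.5 kcal/mol); these numbers leave aside how near either level comes to the truth. For this pair the gap's move is 0.7 kcal/mol: within the 1.0 kcal/mol of eight in ten; and the order that is called at B3LYP-D3(BJ)/def2-SVP cannot be called at B3LYP-D3(BJ)/def2-TZVP.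

How often such an estimate holds was counted on some computed cases of the class; for further cases it may hold less often.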